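`N#C[C@H:6]1C[CH2:9][NH:5]1`

Three bonds carry this step. C6-H6 breaks, C9-H9 breaks, and H6-H9 forms, so the two hydrogens leave as a molecule of hydrogen gas. The starting material is `N#C[C@H:6]1C[CH2:9][NH:5]1`, a four-membered ring holding the nitrogen N5. C6 and C9 are the two ring carbons bonded to N5. C6 carries the cyano group and H6, and C9 carries H9. The products are `[H][H]` and `[N-]=C=[C:6]1C[CH+:9][NH:5]1`. As drawn, the ring fragment has a positive charge on C9 and a negative charge on the nitrogen of the former cyano group, which is now joined to C6 through two cumulated double bonds.

The reacting atoms H6, C6, N5, C9 and H9 close a ring of five atoms at the transition state. The two hydrogens sit on carbons that are separated by N5, so they have to meet across the ring nitrogen.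

A chemist looking at this wants a few plain things answered. Do the two carbon-hydrogen bonds give way as a pair, or one and then the other? Where on the path does the transition state lie? How high is the top, and how much energy comes back once the hydrogen molecule is made?

Two conventions are needed to read the path. On energies, unless something else is named, an energy here is an electronic energy at B3LYP-D3(BJ)/def2-SVP in the gas phase, and a barrier is counted from the minimum at the reactant end of the path. On the bonds, the bond orders are of Wiberg's kind, in the IAO basis.

Start on the way up, and look at the gap between the two hydrogens alongside the two bonds that hold them to carbon. The calculation finds that 28% into the stretch of the path in which the bonds change, the electronic energy at B3LYP-D3(BJ)/def2-SVP in the gas phase stands at 62.1 kcal/mol above the minimum at the reactant end of the path; H6-H9 is 1.18 Å long (bond order 0.25), C9-H9 is 1.44 Å long (0.64), C6-H6 is 1.47 Å long (0.59).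

How do the two breaking bonds stand to each other over the whole path? According to the calculation, along the path C6-H6 and C9-H9 change together. What about the new bond between the hydrogens and the bond it replaces at C9? Here along the path C9-H9 and H6-H9 change together.

Where is the top of the path? The calculation places it such that the transition state comes at 47% of the stretch of the path in which the bonds change.

How high is it? For the path itself the calculation gives a barrier of 70.7 kcal/mol in electronic energy above the minimum at the reactant end of the path at B3LYP-D3(BJ)/def2-SVP in the gas phase. A second energy evaluation on the same geometries gives a barrier of 78.0 kcal/mol in electronic energy above the minimum at the reactant end of the path at ωB97M-V/def2-TZVP//B3LYP-D3(BJ)/def2-SVP in the gas phase.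

What remains is the far side of the path. There the things to look at are the length of the hydrogen molecule, the distance of each hydrogen from its old carbon, and the energy that the charged ring fragment is left with. By the calculation, 96% into the stretch of the path in which the bonds change, the electronic energy at B3LYP-D3(BJ)/def2-SVP in the gas phase stands at 62.5 kcal/mol above the minimum at the reactant end of the path; H6-H9 is 0.76 Å long (bond order 0.92), C9-H9 is 2.23 Å long (0.05), C6-H6 is 2.21 Å long (0.06).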